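Start with what the forecaster could see: the two structures, the bonds that change, the level, the medium and what was asked. What could it not see? Any number of the calculation. You have the same drawing in front of you now: `C=C/[CH:6]=[N+:2](/C)[CH2-:8].C[C:4]#[C:5]c1ccoc1>>C=C[C@@H:6]1[N:2](C)[CH2:8][C:5](c2ccoc2)=[C:4]1C`. As drawn, from left to right, this step is a 1,3-dipolar cycloaddition of an azomethine ylide to an alkyne. Partner A is `C=C/[CH:6]=[N+:2](\[CH2-:8])C`, which bears N2, C6 and C8, and partner B is `C[C:4]#[C:5]c1ccoc1`, which bears C4 and C5.

Read the structures before anything else. N2 joins C6 and C8 and carries a methyl group. C6 bears the vinyl group, and C8 is a bare methylene end. On the alkyne, C4 carries a methyl group and C5 carries the furyl ring. Two bonds form, C6-C4 and C8-C5, and a ring of five atoms closes.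

What did the forecaster make of this? The forecaster reasoned that a ylide of this kind would be a very reactive dipole. Its frontier orbitals should lie close to those of a simple alkyne, and the barrier should be low. The forecaster thought the furyl ring would activate the alkyne only modestly. The methyl end was expected to slow the approach somewhat. From all this the forecaster guessed a figure for the barrier in enthalpy above the separated molecules.

And the two new bonds? The forecaster reasoned that C8 would carry the larger coefficient in the highest occupied orbital of the dipole. It thought C5 would be the better acceptor end, helped by the furyl ring, but this was probably a mistake, since in an aryl alkyne that end is usually the carbon farther from the ring, here C4. It expected C8-C5 to be the more advanced bond. C6-C4 should lag, since the vinyl group and the methyl group should both slow that end. Each bond was expected to stay long beside a final single bond. The forecaster argued that so strongly exothermic a reaction should have an early transition state.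

Now turn to the calculation, and take the energies in one convention: unless the sentence names something else, read every energy as enthalpy at ωB97M-V/def2-TZVP on geometries from B3LYP-D3(BJ)/def2-SVP in the gas phase and every barrier as measured from the separated molecules. How high is the climb? The calculation arrives at a barrier of 3.9 kcal/mol above the separated molecules, in enthalpy at ωB97M-V/def2-TZVP//B3LYP-D3(BJ)/def2-SVP in the gas phase. The blind forecast of 12.0 kcal/mol for the barrier in enthalpy above the separated molecules at ωB97M-V/def2-TZVP//B3LYP-D3(BJ)/def2-SVP in the gas phase was 8.1 kcal/mol too high.

What about the whole step? The computed path ends with a reaction energy of -77.8 kcal/mol between the separate, relaxed molecules of the two sides, in enthalpy at ωB97M-V/def2-TZVP//B3LYP-D3(BJ)/def2-SVP in the gas phase.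

What does it cost to bring each partner into its shape at the top of the climb? The electronic distortion energy of partner B at B3LYP-D3(BJ)/def2-SVP in the gas phase, 10.7 kcal/mol, is larger than that of partner A, 6.6 kcal/mol. Beside those two costs stands an electronic interaction energy of -16.4 kcal/mol between the two distorted partners at the transition state at B3LYP-D3(BJ)/def2-SVP in the gas phase.

Next, the geometry of the new bonds. The optimised structure has a C6-C4 distance of 2.55 Å at the transition state. The forecast of 2.40 Å for C6-C4 was 0.15 Å too short, which counts as a hit. The second new bond comes in with a C8-C5 distance of 2.34 Å. The forecast of 2.25 Å for C8-C5 was 0.09 Å too short, which counts as a hit. For scale, the path finishes with a C6-C4 distance of 1.52 Å at the product end of the path and a C8-C5 distance of 1.51 Å.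

Distances are one measure, and electrons give you another. A word on the terms you will meet: the charges are IAO charges and the bond orders are of Wiberg's kind, in the IAO basis, at B3LYP-D3(BJ)/def2-SVP. Has charge moved between the molecules? Partner A has given up 0.13 e of charge at the transition state, and partner B has taken up 0.13 e of charge at the transition state.

What do the bonds themselves show? The new ones stand at C6-C4 with a bond order of 0.19 at the transition state and C8-C5 with a bond order of 0.26. The bonds present from the start show C6-N2 with a bond order of 1.27, N2-C8 with a bond order of 1.34 and C4-C5 with a bond order of 2.46. Along the path the bonds change in one stage, and the path carries a synchronicity of 0.85 at the transition state.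

How far have the new bonds come? C6-C4 has covered 19% of the way to its product bond order at the transition state, and C8-C5 has covered 25% of the way to its product bond order. On average the two forming bonds stand at 22% of their change in bond order. The blind forecast that the transition state would be early holds: this is an early transition state.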